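The question is which bonds differ between the two sides of the step, and how far its reaction energy is corrected. The reactant `c1cc([C:1](c2ccoc2)=[CH:2][CH2:8][N:4]=[N+:9]=[N-:7])co1` has two furan rings, each joined through a beta carbon of the ring, on C1 and an azide group on C8, and the product `c1cc([C:1](c2ccoc2)([N:7]=[N+:9]=[N-:4])[CH:2]=[CH2:8])co1` has both furan rings and an azide group on C1. The step drawn here, read from left to right, is a [3,3]-sigmatropic shift of an allylic azide (Winstein rearrangement).

Reactant and product are isomers. The reactant is built on the three-carbon chain C1, C2, C8, with its double bond drawn between C1 and C2 and with C8 as a methylene carbon. Its azide group is the nitrogen chain N4, N9, N7, tied to carbon through N4, with the positive formal charge on N9 and the negative formal charge on the terminal N7. On the product side one bond is new: N7-C1, between that terminal nitrogen and the carbon bearing the furan rings. One bond is gone: N4-C8, which tied the azide group to the methylene carbon. The new bond joins the two ends of the six-atom chain C1, C2, C8, N4, N9, N7, and the lost bond was the middle bond of that chain. C2-C1 drops to a single bond, and C8-C2 rises to a double bond, which makes C8 the methylene end of a vinyl group. In the product N7 is the nitrogen bound to carbon, and N4 is the terminal nitrogen with the negative formal charge. The two furan rings on C1 are identical, so C1 is no stereocentre in the product.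

The two reaction energies told here are taken between the reactant and the product, each at its lowest located minimum, as the product side's energy less the reactant side's; a single level serves throughout, B3LYP-D3(BJ)/def2-SVP in the gas phase, for geometries and harmonic frequencies too; in this class one molecule becomes another. The correction of this step is -1.0 kcal/mol: its reaction energy is 8.3 kcal/mol in electronic energy and 7.3 kcal/mol with zero-point energy. Every vibration keeps some energy even at absolute zero, its zero-point energy; the number of molecules stays the same, so no free motion is traded for vibration: the correction comes from vibrations that have grown stiffer or softer. Taking every class together, over 14,077 computed steps in which one molecule becomes another, none larger than 26 non-hydrogen atoms, the median of the corrections is 0.0 kcal/mol and four in five fall between -0.9 kcal/mol and +1.8 kcal/mol; where no class is known, nothing is added to the electronic reaction energy; keep a margin of 1.8 kcal/mol. Among 108 counted steps of this class the median correction is -0.5 kcal/mol; -0.9 kcal/mol to -0.3 kcal/mol holds four in five; this step's own correction lies under that range. With the class known, take 0.5 kcal/mol off a further step's electronic reaction energy to get the one with zero-point energy, with a margin of 0.4 kcal/mol, that range's farthest reach from its median; both margins are on the correction between the two kinds of energy, neither on the level's own error. This step by the coarser rule: 8.3 kcal/mol unchanged, against 7.3 kcal/mol from the calculation, a gap of 1.0 kcal/mol, inside that rule's margin of 1.8 kcal/mol. With the class's median instead, 8.3 kcal/mol less 0.5 kcal/mol makes 7.8 kcal/mol, 0.5 kcal/mol away from the computed 7.3 kcal/mol, outside the class's margin of 0.4 kcal/mol; of the two the class's rule lands nearer.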